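Start with what has to change in `CC(=O)OC[C:9]#[N+:5][CH-:7][C:3](C)=[CH2:1]>>CC(=O)OC[C:9]1=[N:5][CH:7]=[C:3](C)[CH2:1]1`. C9-C1 forms, and it is the one new bond on the drawing. C7-C3 rises to a double bond, C9-N5 drops from a triple to a double bond, and C3-C1 drops to a single bond, in the same step. Nothing is drawn as breaking outright, and no atom leaves the molecule. On the left, N5 carries the plus charge and C7 the minus charge. On the right, both formal charges are gone. The product has a five-membered ring with one nitrogen in it. The side chain with the ester group stays on C9, and the methyl group stays on C3.

As drawn, from left to right, this step is a 1,5-electrocyclisation of a C-vinyl nitrile ylide.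

For anyone planning to use this ring closure, the questions are simple. How high is the barrier? Counted from where? And how much does that number depend on the method behind it and on the surrounding medium?

A barrier is a saddle point plus a zero, and both have to be named before the number means anything. As the ground rule, what follows is electronic energy at ωB97M-V/def2-TZVP on geometries from B3LYP-D3(BJ)/def2-SVP in the gas phase wherever nothing else is named, with each barrier counted from the reactant at its lowest located minimum. The ring closure costs a barrier above the reactant at its lowest located minimum, in electronic energy at ωB97M-V/def2-TZVP//B3LYP-D3(BJ)/def2-SVP in the gas phase that comes to 12.2 kcal/mol.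

A second zero is available for that saddle point. One molecule goes in, with no separate partners to count from, so the choice lies between minima of the reactant itself. The minimum at the reactant end of the path is a starting point of its own. Taking that zero, the ring closure shows a barrier above the minimum at the reactant end of the path, in electronic energy at ωB97M-V/def2-TZVP//B3LYP-D3(BJ)/def2-SVP in the gas phase that comes to 11.0 kcal/mol. Both numbers describe one saddle point, and anyone quoting either has to say which zero it carries.

Next comes the method. The geometries stay put, and only the energy evaluation changes. With the saddle point and the minima on both sides kept as optimised at B3LYP-D3(BJ)/def2-SVP, the barrier in electronic energy above the reactant at its lowest located minimum in the gas phase comes to 13.6 kcal/mol at B3LYP-D3(BJ)/def2-SVP, 12.8 kcal/mol at B3LYP-D3(BJ)/6-31G(d), 14.5 kcal/mol at M06-2X/6-311+G(d,p), 12.8 kcal/mol at PBE0-D3(BJ)/def2-TZVP and 12.2 kcal/mol at ωB97M-V/def2-TZVP.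

Each of these can be set against the level that produced the geometries. Staying with the same functional, going from B3LYP-D3(BJ)/def2-SVP to B3LYP-D3(BJ)/6-31G(d)//B3LYP-D3(BJ)/def2-SVP, in electronic energy in the gas phase, moves the barrier, counted from the reactant at its lowest located minimum, by 0.8 kcal/mol, which counts as about the same. Changing the functional as well, going from B3LYP-D3(BJ)/def2-SVP to M06-2X/6-311+G(d,p)//B3LYP-D3(BJ)/def2-SVP, in electronic energy in the gas phase, moves the barrier, counted from the reactant at its lowest located minimum, by 0.9 kcal/mol, which counts as about the same. The third comparison runs the same way: going from B3LYP-D3(BJ)/def2-SVP to PBE0-D3(BJ)/def2-TZVP//B3LYP-D3(BJ)/def2-SVP, in electronic energy in the gas phase, moves the barrier, counted from the reactant at its lowest located minimum, by 0.8 kcal/mol, which counts as about the same.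

Last comes the surrounding medium, with two continuum models applied for each of two solvents. For the first solvent, at B3LYP-D3(BJ)/def2-SVP, in electronic energy, a conductor-like polarizable continuum model of acetonitrile in place of the gas phase moves the barrier, counted from the reactant at its lowest located minimum, by 0.1 kcal/mol, which counts as about the same. With the second model, at B3LYP-D3(BJ)/def2-SVP, in electronic energy, the SMD (solvation model based on density) continuum model of acetonitrile in place of the gas phase moves the barrier, counted from the reactant at its lowest located minimum, by 0.3 kcal/mol, which counts as about the same. Turning to the other solvent, at B3LYP-D3(BJ)/def2-SVP, in electronic energy, a conductor-like polarizable continuum model of toluene in place of the gas phase moves the barrier, counted from the reactant at its lowest located minimum, by 0.0 kcal/mol, which counts as about the same. With the second model there, at B3LYP-D3(BJ)/def2-SVP, in electronic energy, the SMD (solvation model based on density) continuum model of toluene in place of the gas phase moves the barrier, counted from the reactant at its lowest located minimum, by 0.8 kcal/mol, which counts as about the same.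

That leaves where the step leads, from the open chain with its two formal charges to the neutral ring. The ring closure ends with a reaction energy of -39.8 kcal/mol between the minima at the two ends of the path, in electronic energy at B3LYP-D3(BJ)/def2-SVP in the gas phase. The step shows a reaction energy of -47.7 kcal/mol between the minima at the two ends of the path, in electronic energy at ωB97M-V/def2-TZVP//B3LYP-D3(BJ)/def2-SVP in the gas phase.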